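`O=C[C:1]1=[CH:9][C@@H:2](c2ccccc2)[S:7](=O)(=O)[CH2:3]1>>O=C[C:1](/[CH:9]=[CH:2]/c1ccccc1)=[CH2:3].O=[S:7]=O`

`CC(=O)[C:1]1=[CH:9][C@H:2](c2ccccc2)[S:7](=O)(=O)[CH2:3]1>>CC(=O)[C:1](/[CH:9]=[CH:2]/c1ccccc1)=[CH2:3].O=[S:7]=O`

The two reactions shown share their class: either one, taken from left to right as drawn, is a cheletropic loss of sulfur dioxide from a 3-sulfolene to a diene.

Same in the formyl member and the acetyl member: the left-hand side is one five-membered ring of C1, C9, C2, S7 and C3, with a double bond at C9-C1, two oxygens on S7 and a phenyl group on C2. The right-hand side is two separate molecules: an open-chain diene, and sulfur dioxide, which holds S7 and its two oxygens. In both members C2-S7 and C3-S7 break, and the ring is gone. C2-C9 rises to a double bond, C1-C3 rises to a double bond, and C9-C1 drops to a single bond. The diene runs C3, C1, C9, C2.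

The one change between the members is the group on C1. The formyl member carries a formyl group there and the acetyl member an acetyl group, whose carbonyl carbon bears a methyl group where the formyl carbon bears a hydrogen. On the left-hand side the group stands on C1, a ring atom next to C9 and next to C3, whose bond to S7 breaks. C2, the other carbon that parts from S7, lies one atom beyond C9. On the right-hand side the group stands on C1 as well, the diene carbon joining C3 and C9. Its carbonyl carbon is bonded to C1 on both sides, and the methyl group of the acetyl member lies one atom beyond that carbon.

The reaction energies compared are electronic ones, for the gas phase; a reaction energy is, for both members, the difference between the separate, relaxed molecules of the two sides, left-hand side subtracted from right-hand side; reactants and products keep the structures optimised at B3LYP-D3(BJ)/def2-SVP, at whichever level their energy is computed; two reaction energies within 1.0 kcal/mol of each other are too close to call; otherwise the more negative one is named as the lower.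

At B3LYP-D3(BJ)/def2-SVP the formyl member shows a reaction energy of 5.5 kcal/mol, the acetyl member one of 6.7 kcal/mol; the two differ by 1.2 kcal/mol, with the formyl member the lower.

At ωB97M-V/def2-TZVP, 15.5 kcal/mol is computed as the reaction energy of the formyl member, 16.3 kcal/mol as that of the acetyl member; the two differ by 0.8 kcal/mol: too close to call.

Run the acetyl member's reaction forwards and the formyl member's backwards, on paper: the energy of that exchange is the acetyl member's reaction energy less the formyl member's.

Putting ωB97M-V/def2-TZVP in place of B3LYP-D3(BJ)/def2-SVP shifts the formyl member's reaction energy by +10.0 kcal/mol and the acetyl member's by +9.6 kcal/mol: the difference goes from +1.2 kcal/mol to +0.8 kcal/mol, a change of 0.4 kcal/mol.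

For this class the count runs over 397 pairs, which draw on 293 reactions: this change of level shifts a reaction energy by 9.1 kcal/mol and the difference within a pair by 0.7 kcal/mol, median sizes; in eight pairs out of ten the difference changes by at most 1.5 kcal/mol; ranking is possible at B3LYP-D3(BJ)/def2-SVP for 300 pairs: at ωB97M-V/def2-TZVP the ranking comes out the same in 269, opposite in none, too close to call in 31; this pair was itself counted.

Given a further pair from this class, take the difference as it stands at B3LYP-D3(BJ)/def2-SVP and use that value at ωB97M-V/def2-TZVP: eight pairs out of ten stay within 1.5 kcal/mol; of the 300 ranked pairs the ranking survives in 269; the 0.7 kcal/mol of a difference compares with 9.1 kcal/mol for a reaction energy on its own: at least double; what is measured is the change of level, not the error of either level.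

For this pair the rule is off by 0.4 kcal/mol, a miss within the 1.5 kcal/mol that covers eight pairs in ten; the formyl member lies lower at B3LYP-D3(BJ)/def2-SVP, while at ωB97M-V/def2-TZVP no lower member can be named.

How often such an estimate holds was counted on some computed cases of the class; for further cases it may hold less often.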